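`O=C[C:6](=[CH2:9])[CH2:1][S:4][C:7]#[N:3]>>O=C[C:6]([CH2:9][N:3]=[C:7]=[S:4])=[CH2:1]`

`CC(C)(C)O[C:6](=[CH2:9])[CH2:1][S:4][C:7]#[N:3]>>CC(C)(C)O[C:6]([CH2:9][N:3]=[C:7]=[S:4])=[CH2:1]`

As drawn, from left to right, either reaction is a [3,3]-sigmatropic rearrangement of an allylic cyanate or thiocyanate to an isocyanate or isothiocyanate.

One group separates the two structures: the formyl member carries a formyl group on C6, and the tert-butoxy member carries a tert-butoxy group on that atom. The rest of the drawing is shared. Each reactant is an allylic thiocyanate. C9 is a methylene end, double-bonded to C6, and C1 is the methylene carbon on the other side of C6. C1 is bonded to S4, and S4 carries the cyano group, with C7 triple-bonded to N3.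

In both reactions N3-C9 forms and S4-C1 breaks, and the reacting atoms make a ring of six atoms at the transition state. C6-C9 drops to a single bond and C1-C6 rises to a double bond. C7-S4 rises to a double bond, and N3-C7, triple in the reactant, ends as a double bond.

The changed group sits on C6, a ring atom that stands next to C9 and next to C1, the two carbons at the bonds that form and break. Each product is an allylic isothiocyanate, with C1 as the new methylene end and N3 on C9.

A barrier means, for both members, the height above the reactant at its lowest located minimum; one set of geometries, from B3LYP-D3(BJ)/def2-SVP, serves both kinds of energy, and the harmonic frequencies come from there too; no lower barrier is named where the two lie within 1.0 kcal/mol; the level B3LYP-D3(BJ)/def2-SVP and the gas phase apply to every barrier here; to get the zero-point-corrected energy, the harmonic vibrations' zero-point energy is added to the electronic energy.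

In electronic energy the calculation gives 20.1 kcal/mol for the formyl member and 22.7 kcal/mol for the tert-butoxy member: the two lie 2.6 kcal/mol apart, and the formyl member has the lower barrier.

The formyl member's barrier stands at 19.7 kcal/mol and the tert-butoxy member's at 22.0 kcal/mol in the zero-point-corrected energy; between the two lies a gap of 2.3 kcal/mol, the formyl member being the lower.

Going from electronic energy to the zero-point-corrected energy, the barrier of the formyl member moves by -0.4 kcal/mol, that of the tert-butoxy member by -0.7 kcal/mol; with its sign, as the tert-butoxy member's barrier less the formyl member's, the gap reads +2.6 kcal/mol and then +2.3 kcal/mol: a move of 0.3 kcal/mol.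

Among 209 counted pairs that 152 reactions of the class form, a single barrier moves by a median of 1.0 kcal/mol, the gap of a pair by a median of 0.2 kcal/mol, signs left aside; eight of ten gaps stay within 0.3 kcal/mol; counted over the 143 pairs whose gap is called in electronic energy: the same order in the zero-point-corrected energy in 140, the other order in none, too close to call in 3; this pair is one of those counted.

Turning to a further pair of the class, the gap in the zero-point-corrected energy is estimated as the gap in electronic energy, plus or minus 0.3 kcal/mol in eight cases of ten; a single barrier is another matter: its median move, 1.0 kcal/mol, is at least twice the gap's, 0.2 kcal/mol; how true the harmonic treatment is lies outside these numbers.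

The gap of this pair moves by 0.3 kcal/mol, which lies within the 0.3 kcal/mol that covers eight cases of ten; the formyl member has the lower barrier in electronic energy and in the zero-point-corrected energy alike: the order holds.

How often such an estimate holds was counted on some computed cases of the class; for further cases it may hold less often.

On the same geometries the more reliable ωB97M-V/def2-TZVP gives electronic barriers of 27.9 kcal/mol for the formyl member and 30.9 kcal/mol for the tert-butoxy member.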